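The groups around the reacting atoms can be read from the drawn reaction, `O=C1N(NC(/[CH:3]=[CH:7]/c2ccccc2)=O)CC(=O)N1.[CH:5]1C[CH:1]=[CH:9][CH:4]=1.C1CC(NC(Nc2cc(cc(C(F)(F)F)c2)C(F)(F)F)=S)CCC1>>c1cc([C@H:7]2[C@H:5]3[CH:4]=[CH:9][C@H:1](C3)[C@@H:3]2C(=O)NN2CC(=O)NC2=O)ccc1.C1CCC(CC1)NC(=S)Nc1cc(cc(c1)C(F)(F)F)C(F)(F)F`. In the substrate, C3 and C7 are joined by a carbon-carbon double bond. C3 bears a carbonyl group and C7 bears a phenyl ring. The amide nitrogen on that carbonyl group is bonded to a nitrogen of a five-membered ring, and this ring holds two further carbonyl groups. In the cyclopentadiene, C5 is double-bonded to C4 and C9 to C1, a single bond joins C4 to C9, and one methylene carbon links C5 with C1. The aryl cyclohexyl thiourea is drawn unchanged on both sides of the arrow, and none of its atoms carries a label.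

As drawn, the step is a Diels-Alder reaction of an unsaturated carbonyl compound with a thiourea beside it.

The drawing settles which bonds change. C7-C5 and C3-C1 form. C3-C7 turns into a single bond, C5-C4 and C9-C1 drop to single bonds, and C4-C9 rises to a double bond. The drawing leaves the transition state open. Which of the new bonds is the longer one there, C7-C5 at the phenyl-bearing carbon or C3-C1 at the carbonyl-bearing carbon? The origin of the energies and geometries is the neural network potential OrbMol v2. The potential approximates ωB97M-V with def2-TZVPD. Geometries and energies both carry a correction from a small network taught on related steps at the potential's target DFT level.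

In the calculation, C3-C1 at the transition state, 2.31 Å, is longer than C7-C5, 2.10 Å. Those distances stand beside C7-C5 measuring 1.57 Å at the path's end and C3-C1 at 1.58 Å at the product end of the path.

How far has each bond changed at the saddle point? For this question, bond orders are of Wiberg's kind, by GFN2-xTB. The forming bonds show a C7-C5 bond order of 0.37 at the transition state and a C3-C1 bond order of 0.26. The alkene of the substrate shows a C3-C7 bond order of 1.40. The carbon chain of the cyclopentadiene shows a C5-C4 bond order of 1.42, a C4-C9 bond order of 1.41 and a C9-C1 bond order of 1.48.

How high does the barrier lie, and where does the step finish in energy? For the energies, values are gas-phase electronic energy, counted from the minimum on the reactant side; in that minimum the molecules lie together as a single complex. The computation returns a barrier of 24.0 kcal/mol. For the step as a whole there is a -13.7 kcal/mol reaction energy between the two end minima, where the products lie together as one complex. The start is one located arrangement of the partners, in one conformer, which need not be the lowest. Not drawn is a hydrogen bond at all three points, from a hydrogen on nitrogen of the aryl cyclohexyl thiourea to a carbonyl oxygen (two bonds from C3). The carbonyl group on the alkene lies away from the diene (exo), and the other approach is not told here.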